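Start with what hangs on the reacting atoms as drawn: one partner has a bromine on its nitrile oxide carbon, and the other has a ketone carbonyl on each side of its ring alkene: `Br[C:1]#[N+:6][O-:7].CC(=O)C1=CC(=O)[CH:9]=[CH:5]C1=O>>CC(=O)C1=CC(=O)[C@@H:9]2[C:1](Br)=[N:6][O:7][C@@H:5]2C1=O`.

The step drawn here, read from left to right, is a 1,3-dipolar cycloaddition of a nitrile oxide to an alkene.

Two molecules stand on the left. The smaller one, `[O-:7][N+:6]#[C:1]Br`, is bromonitrile oxide, a chain of bromine, C1, N6 and O7, with a triple bond between C1 and N6, a formal positive charge on N6 and a formal negative charge on O7. The other, `CC(=O)C1=CC(=O)[CH:9]=[CH:5]C1=O`, is a para-benzoquinone with an acetyl group on its six-membered ring. C9 and C5 are the two carbons of the ring double bond that reacts, and each carries one hydrogen. The carbonyl carbon next to C9 leads on to a ring carbon bearing a hydrogen. The carbonyl carbon next to C5 leads on to the ring carbon that holds the acetyl group.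

One molecule stands on the right, `CC(=O)C1=CC(=O)[C@@H:9]2[C:1](Br)=[N:6][O:7][C@@H:5]2C1=O`. Two bonds form: C1-C9 joins the nitrile oxide carbon to the quinone ring, and O7-C5 joins the oxygen to the neighbouring ring carbon. C9-C5 drops to a single bond. C1-N6 is drawn as a double bond on this side, and the formal charges on N6 and O7 are gone. The product holds a five-membered ring of C1, N6, O7, C5 and C9, which shares C5 and C9 with the six-membered ring. Both of these shared carbons are drawn as stereocentres.

All energies are electronic energies in the gas phase; reaction energies are differences between the separate, relaxed molecules of the two sides; the geometries come from B3LYP-D3(BJ)/def2-SVP and stay the same at both levels. This step's reaction energy reads -40.1 kcal/mol at B3LYP-D3(BJ)/def2-SVP and -37.3 kcal/mol at B3LYP-D3(BJ)/def2-TZVP: a shift of +2.8 kcal/mol. For this class (1,539 counted steps), the same change of level shifts the reaction energy by +4.4 kcal/mol in the median, by +3.3 kcal/mol to +5.6 kcal/mol in eight of ten; this step is among those counted and lies under that span. Given a further step of the class, the estimate of the reaction energy at B3LYP-D3(BJ)/def2-TZVP is the value at B3LYP-D3(BJ)/def2-SVP plus 4.4 kcal/mol; 1.2 kcal/mol is the margin, that span's farthest reach from its median; that margin is on the change of level alone. This step by the rule: -40.1 kcal/mol plus 4.4 kcal/mol comes to -35.7 kcal/mol; the value computed at B3LYP-D3(BJ)/def2-TZVP is -37.3 kcal/mol; the two values lie 1.6 kcal/mol apart, outside the margin. B3LYP-D3(BJ)/def2-TZVP puts this step's reaction energy too high: on the same geometries ωB97M-V/def2-TZVP gives -48.6 kcal/mol.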